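The bonds that have to break in `COC(=O)[C@H]1[C@H](OC)[C@H:4]2[CH:3]=[N:6][C@:9]1(C)[N:8]=[N:5]2>>COC(=O)[C@H]1[C@H](OC)[CH:4]=[CH:3][N:6]=[C:9]1C.[N:5]#[N:8]` are C9-N8 and N5-C4. The step drawn here, read from left to right, is a retro-Diels-Alder loss of dinitrogen from the bicyclic adduct of an azine and an alkene. Between atoms that stand apart on the left-hand side, the drawing shows no new bond. The left-hand molecule is a single bicycle. Its six-membered ring holds five carbons and one nitrogen, and a bridge of two doubly bonded nitrogens spans that ring. The bridge ends at C9 and C4, with N8 bonded to C9 and N5 bonded to C4. C9 carries a methyl group, and its other neighbours are N6 and the ring carbon bearing the ester group. C4 carries a hydrogen, and its other neighbours are C3 and the ring carbon bearing the methoxy group. C3 carries a hydrogen and is doubly bonded to N6. The right-hand side holds two molecules. One is dinitrogen, made of N5 and N8, and N8-N5 is a triple bond there. The other is a monocycle whose six-membered ring contains two double bonds. In this monocycle, C4-C3 rises to a double bond, C9-N6 rises to a double bond, and C3-N6 drops to a single bond. C9 and C4 each have three neighbours on the right-hand side. The atoms C4, C3, N6 and C9 form a chain of alternating double and single bonds. A reaction energy is the difference between the separate, relaxed molecules of the two sides; all energies are electronic energies in the gas phase; one set of geometries, optimised at B3LYP-D3(BJ)/def2-SVP, serves both levels. At M06-2X/def2-TZVP this step's reaction energy is -37.3 kcal/mol; at ωB97M-V/def2-TZVP it is -35.3 kcal/mol, a shift of +2.0 kcal/mol. Within the class, over 538 counted steps, shifts run from +1.8 kcal/mol to +2.5 kcal/mol in eight cases of ten, with a median of +2.1 kcal/mol; among those counted, this step lies inside that span. For a further step of this class, its reaction energy at M06-2X/def2-TZVP plus 2.1 kcal/mol stands for the one at ωB97M-V/def2-TZVP, usually to within 0.4 kcal/mol, as far as that span reaches from the median; what the margin covers is the shift's spread among the counted steps, not the error of either level. This step by the rule: -37.3 kcal/mol plus 2.1 kcal/mol comes to -35.2 kcal/mol; the calculation at ωB97M-V/def2-TZVP has -35.3 kcal/mol; 0.1 kcal/mol apart, inside the margin.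

How often such an estimate holds was counted on some computed cases of the class; for further cases it may hold less often.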